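Reading the groups off `C[SiH:7](C)[O:2]/[C:9](C(F)(F)F)=[CH:6]\[C:8](c1ccco1)=[O:4]>>C[SiH:7](C)[O:4]/[C:8](c1ccco1)=[CH:6]\[C:9](C(F)(F)F)=[O:2]`: on the left, Si7 carries two methyl groups and one hydrogen, and its remaining bond goes to O2. O2 sits on C9, which also bears the trifluoromethyl group and is double-bonded to C6. C6 has one hydrogen and links C9 to C8. C8 is a ketone carbon: it bears O4 as its carbonyl oxygen and a furan ring, attached through the ring carbon next to the ring oxygen. As drawn, O2 and C8 are cis across the C6-C9 double bond. As drawn, from left to right, this step is a 1,5-shift of a silyl group between the two oxygens of a silyl enol ether of a 1,3-dicarbonyl compound. Between the two oxygens, O4-Si7 forms and O2-Si7 breaks, so Si7 sits on the other oxygen on the right, still with its two methyl groups and its hydrogen. The four bonds of the chain linking the oxygens change their drawn orders: C8-C6 rises to a double bond and C9-O2 rises to a double bond, while O4-C8 drops to a single bond and C6-C9 drops to a single bond. None of the bonds to the trifluoromethyl group, the furan ring or the methyl groups changes as drawn. The two ends of the chain carry different groups, so the two sides of the arrow are different isomers, not one molecule drawn twice. In the product, C9 is a ketone carbon with O2 and the trifluoromethyl group, and C8 carries the silylated O4, the furan ring and the new double bond to C6, across which O4 and C9 are cis. Geometries from B3LYP-D3(BJ)/def2-SVP; on them electronic energies in the gas phase, barriers from the reactant at its lowest located minimum. -0.4 kcal/mol: by so much this step's barrier moves from B3LYP/def2-SVP, 9.0 kcal/mol, to B3LYP-D3(BJ)/def2-SVP, 8.6 kcal/mol. For that change the class's median is -0.3 kcal/mol over 100 steps computed alike; eight of ten lie between -0.9 kcal/mol and +0.4 kcal/mol; this step lies inside that span. A small median move, -0.3 kcal/mol: what counts on a next step of this class computed alike is the allowance, 0.7 kcal/mol around the barrier at B3LYP/def2-SVP with the median added: it held in eight of ten or more of these steps. For this step too the sum came within the allowance: 8.7 kcal/mol, 0.1 kcal/mol from its barrier at B3LYP-D3(BJ)/def2-SVP; with nothing added the two barriers lie 0.4 kcal/mol apart; this step is itself among the 100 steps counted.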